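How does ethanol pass two of its hydrogens onto that carbon-nitrogen double bond, and how high does the climb go?

Good question. Let us begin with the drawing and leave the energies for later. The reaction as drawn is `[H]/[N:4]=[C:2](\C)N(C)O.O[CH2:5][CH3:7]>>O[CH:5]=[CH2:7].CN(O)[CH:2](C)[NH2:4]`. On the left stand two molecules. In the first, C2 carries a methyl group and a nitrogen that itself bears a methyl group and a hydroxyl group. C2 is also joined by a double bond to N4, which carries one hydrogen of its own. In the second molecule, ethanol, C5 carries the hydroxyl group and H5, and its neighbour C7 is the methyl carbon that carries H7.

Now compare the two sides of the arrow. H5 goes from C5 to C2, and H7 goes from C7 to N4. So H5-C2 and H7-N4 form. C5-H5 and C7-H7 break. C5-C7 rises to a double bond, and C2-N4 drops to a single bond. Going round, the reacting atoms form a ring of six atoms at the transition state: C2, H5, C5, C7, H7, N4, and back to C2. The other groups stay where they are drawn: the hydroxyl group remains on C5, and the methyl group and the substituted nitrogen remain on C2. On the right, then, N4 carries two hydrogens, C2 carries one, C5 keeps one and C7 keeps two.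

From these structures alone, one would expect the two hydrogens to differ in ease. The forecaster reasoned that the hydroxyl oxygen on C5 should help H5 leave as a hydride-like hydrogen. C7-H7 was expected to be the costly part, since C7 would have no acidifying neighbour. The forecaster judged the overall change to be endothermic, so the transition state should lie on the product side. The forecaster expected its barrier to reflect a pericyclic transfer with only one activated hydrogen. It also expected one stage, with the motion of H5 leading and the motion of H7 following within a single saddle. H5-C2 should then form before C7-H7 breaks.

Now let us walk along the path from the reactant end. Two conventions come with the numbers. Energies are given in electronic energy at B3LYP-D3(BJ)/def2-SVP in the gas phase, unless something else is named, and a barrier is counted from the complex of the two partners. Bond orders are Wiberg bond orders in the IAO basis and charges are IAO charges.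

Take a stop on the way up, and keep your eye on the four bonds to H5 and H7. 24% into the stretch of the path in which the bonds change, the electronic energy at B3LYP-D3(BJ)/def2-SVP in the gas phase stands at 37.8 kcal/mol above the complex of the two partners; H5-C2 is 1.73 Å long (bond order 0.09), H7-N4 is 1.63 Å long (0.13), C5-H5 is 1.11 Å long (0.85), C7-H7 is 1.11 Å long (0.82).

Next comes the top of the climb. Where does the transition state lie? The transition state comes at 50% of the stretch of the path in which the bonds change. And how high does it stand? The calculation gives a 62.0 kcal/mol barrier in electronic energy above the complex of the two partners at B3LYP-D3(BJ)/def2-SVP in the gas phase. Beside it stands a 66.2 kcal/mol barrier in electronic energy above the complex of the two partners at ωB97M-V/def2-TZVP//B3LYP-D3(BJ)/def2-SVP in the gas phase. Set against that height, the blind forecast of 48.0 kcal/mol for the barrier in electronic energy above the complex of the two partners at B3LYP-D3(BJ)/def2-SVP in the gas phase lies 14.0 kcal/mol under the calculated value. The blind forecast that the transition state would be late does not hold: judged by how far the bond changes have come, the transition state is central.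

Do the bonds change together or one after the other? Compare the bond that forms on C2 with the bond that breaks on C7. H5-C2 is half changed at 52% of the stretch of the path in which the bonds change, and C7-H7 is half changed at 45% of that stretch. Now look at the saddle itself. C7-H7 is further along than C5-H5 at the transition state. On the sequence of that pair, the blind forecast that H5-C2 would change before C7-H7 along the path has the numbers leaning against it: they put C7-H7 ahead, though not by enough on every measure for a firm call. The forecast that the path would run in one stage holds: along the path the bonds change in one stage.

One more stop lies on the far side of the saddle, and the same four bonds are the ones to read there. 98% into the stretch of the path in which the bonds change, the electronic energy at B3LYP-D3(BJ)/def2-SVP in the gas phase stands at 38.5 kcal/mol above the complex of the two partners; H5-C2 is 1.10 Å long (bond order 0.86), H7-N4 is 1.02 Å long (0.87), C5-H5 is 1.82 Å long (0.06), C7-H7 is 1.95 Å long (0.05).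

Note that the point at 98% of that stretch is not the path's end: its energy stands 16.3 kcal/mol above the minimum at the product end of the path. The calculation finds a 22.2 kcal/mol reaction energy in electronic energy between the minima at the two ends of the path at B3LYP-D3(BJ)/def2-SVP in the gas phase.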